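How far have the new bonds of this step come when it stands at its transition state? The reaction is drawn as `C1CC12[CH:7]=[CH:3][CH:1]=[CH:6]2.C1CC1[CH:8]=[S:2]>>C1CC1[C@H:8]1[C@H:7]2C3(CC3)[C@H:6]([CH:1]=[CH:3]2)[S:2]1`. As drawn, from left to right, this step is a hetero-Diels-Alder reaction of a diene with a thiocarbonyl compound. Partner A is `[CH:3]1=[CH:7]C2([CH:6]=[CH:1]1)CC2`, which bears C1, C3, C6 and C7, and partner B is `[S:2]=[CH:8]C1CC1`, which bears S2 and C8.

Partner A is a five-membered ring with two double bonds, C7-C3 and C1-C6, linked through C3-C1. C7 and C6 are both bonded to the ring carbon that this ring shares with a cyclopropane. Partner B has a cyclopropyl group on C8, and C8 carries a double bond to S2. Reading across the arrow, C7-C8 forms and C6-S2 forms, so a new ring closes across partner A. C8-S2 drops to a single bond, C7-C3 and C1-C6 each drop to a single bond, and C3-C1 rises to a double bond. The two cyclopropane rings stay as drawn. What separates the reacting atoms at the saddle point? Do the two new bonds stand at the same stage there? How high is the climb, and where does the step end?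

At the transition state the reacting atoms form a ring of six atoms, and the geometry is exo. The optimised structure has C7-C8 at 2.19 Å and C6-S2 at 2.51 Å at the transition state. The product side has C7-C8 measuring 1.57 Å at the product end of the path and C6-S2 measuring 1.89 Å.

For the electronic structure of this point, the bond orders are of Wiberg's kind, in the IAO basis and the charges are IAO charges, at B3LYP-D3(BJ)/def2-SVP. The bond order of C7-C8 at the transition state, 0.41, is larger than that of C6-S2, 0.35. Three other bonds carry a bond order of 1.39 for C7-C3 at the transition state, a bond order of 1.43 for C1-C6 and a bond order of 1.43 for C8-S2. The link inside the diene unit of partner A carries a bond order of 1.42 for C3-C1. C7-C8 has made 42% of its change in bond order, and C6-S2 has made 36% of its change in bond order. On average the two forming bonds stand at 39% of their change in bond order, and this is an early transition state. The path has a single stage.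

Which pairing of frontier orbitals lies closer in energy? The gap from the HOMO of partner A to the LUMO of partner B at B3LYP-D3(BJ)/def2-SVP, 3.9 eV, is smaller than the gap from the HOMO of partner B to the LUMO of partner A at B3LYP-D3(BJ)/def2-SVP, 5.2 eV. How does charge shift at the ends of the new bonds? Partner A begins with -0.16 e on C7 at the reactant end of the path and comes to -0.12 e on C7 at the transition state. Its other terminus begins with -0.15 e on C6 at the reactant end of the path and comes to -0.10 e on C6 at the transition state. Partner B begins with -0.18 e on C8 at the reactant end of the path and comes to -0.22 e on C8 at the transition state. Its sulfur end begins with -0.06 e on S2 at the reactant end of the path and comes to -0.12 e on S2 at the transition state.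

The energies remain. Unless something else is named, an energy here is an electronic energy with zero-point energy at ωB97M-V/def2-TZVP on geometries from B3LYP-D3(BJ)/def2-SVP in the gas phase and a barrier is counted from the separated molecules. The calculation gives a barrier of 11.5 kcal/mol at ωB97M-V/def2-TZVP//B3LYP-D3(BJ)/def2-SVP in the gas phase, in electronic energy with zero-point energy, above the separated molecules. The step closes with a reaction energy of -23.1 kcal/mol at ωB97M-V/def2-TZVP//B3LYP-D3(BJ)/def2-SVP in the gas phase, in electronic energy with zero-point energy, between the separate, relaxed molecules of the two sides.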